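On the left of `Fc1cc(F)cc(-c2cnc[c:8]([N:1]=[N+:6]=[N-:5])[n:4]2)c1>>Fc1cc(F)cc(-c2cnc[c:8]3[n:1][n:6][n:5][n:4]23)c1`, the azide chain is attached through N1 to C8 of a pyrazine ring, with N6 in the middle of the chain and N5 at its end. The ring nitrogen N4 is bonded to C8, and the ring carbon on the other side of N4 carries a difluorophenyl group. The step drawn here, read from left to right, is an azide-tetrazole ring closure. N5 is the atom that reaches N4: the N4-N5 bond forms, no bond breaks as drawn, and C8, N1, N6, N5 and N4 end up in one new ring fused to the pyrazine.

From these structures one would expect the height of the barrier to depend on the cost of bending the azide chain and on how nucleophilic N4 is. The forecaster reasoned that the second ring nitrogen would drain electron density from N4. The aryl group on the neighbouring carbon should have to twist out of conjugation to make room for N5, and the forecaster expected part of that cost to appear at the saddle point already. The two fluorine atoms should make N4 still less available. The forecaster concluded that the barrier would lie above that of an unsubstituted azidopyrazine. The closed ring would gain stabilization but would pay for the lost azide chain, the electron-poor bridgehead and the nearby aryl group. The forecaster judged that these terms would nearly cancel, and it expected the closed form to lie above the open azide.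

Unless something else is named, an energy here is an electronic energy at ωB97M-V/def2-TZVP on geometries from B3LYP-D3(BJ)/def2-SVP in the gas phase and a barrier is counted from the reactant at its lowest located minimum. The closure has to cross a 21.3 kcal/mol barrier in electronic energy above the reactant at its lowest located minimum at ωB97M-V/def2-TZVP//B3LYP-D3(BJ)/def2-SVP in the gas phase. On the height of the saddle point, the blind forecast of 25.0 kcal/mol for the barrier in electronic energy above the reactant at its lowest located minimum at ωB97M-V/def2-TZVP//B3LYP-D3(BJ)/def2-SVP in the gas phase turned out 3.7 kcal/mol too high.

The next question is what other levels make of the same saddle point. One set of structures, the saddle point and the minima on both sides as optimised at B3LYP-D3(BJ)/def2-SVP, gives a barrier in electronic energy above the reactant at its lowest located minimum in the gas phase of 22.0 kcal/mol at B3LYP-D3(BJ)/def2-SVP, 18.6 kcal/mol at B3LYP-D3(BJ)/6-31G(d), 20.8 kcal/mol at PBE0-D3(BJ)/def2-TZVP and 21.3 kcal/mol at ωB97M-V/def2-TZVP. Taking the geometry's own level as reference, from B3LYP-D3(BJ)/def2-SVP to PBE0-D3(BJ)/def2-TZVP//B3LYP-D3(BJ)/def2-SVP the barrier, counted from the reactant at its lowest located minimum, falls by 1.2 kcal/mol; both barriers are in electronic energy in the gas phase. Likewise, from B3LYP-D3(BJ)/def2-SVP to B3LYP-D3(BJ)/6-31G(d)//B3LYP-D3(BJ)/def2-SVP the barrier, counted from the reactant at its lowest located minimum, falls by 3.4 kcal/mol; both barriers are in electronic energy in the gas phase.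

Two solvents and two continuum models complete the comparison. The barrier, counted from the reactant at its lowest located minimum, moves by 0.9 kcal/mol on the way from the gas phase into a conductor-like polarizable continuum model of acetonitrile, at B3LYP-D3(BJ)/def2-SVP, in electronic energy: the two values count as about the same. Next, the barrier, counted from the reactant at its lowest located minimum, falls by 1.8 kcal/mol on the way from the gas phase into the SMD (solvation model based on density) continuum model of acetonitrile, at B3LYP-D3(BJ)/def2-SVP, in electronic energy. For the other solvent, the barrier, counted from the reactant at its lowest located minimum, moves by 0.5 kcal/mol on the way from the gas phase into a conductor-like polarizable continuum model of toluene, at B3LYP-D3(BJ)/def2-SVP, in electronic energy: the two values count as about the same. Finally, the barrier, counted from the reactant at its lowest located minimum, falls by 1.1 kcal/mol on the way from the gas phase into the SMD (solvation model based on density) continuum model of toluene, at B3LYP-D3(BJ)/def2-SVP, in electronic energy.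

What remains is where the step leads. The closure has a -0.7 kcal/mol reaction energy in electronic energy between the minima at the two ends of the path at ωB97M-V/def2-TZVP//B3LYP-D3(BJ)/def2-SVP in the gas phase. The step also has a -0.7 kcal/mol reaction energy in electronic energy between the reactant and the product, each at its lowest located minimum at ωB97M-V/def2-TZVP//B3LYP-D3(BJ)/def2-SVP in the gas phase. The geometry's own level gives a 5.2 kcal/mol reaction energy in electronic energy between the minima at the two ends of the path at B3LYP-D3(BJ)/def2-SVP in the gas phase. The blind forecast of 1.0 kcal/mol for the reaction energy in electronic energy between the reactant and the product, each at its lowest located minimum at ωB97M-V/def2-TZVP//B3LYP-D3(BJ)/def2-SVP in the gas phase turned out 1.7 kcal/mol too high, which counts as a hit.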